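`Clc1cccc([C@H:4]([CH:3]=[CH2:1])[O:7][C:5]#[N:2])c1`

What does it take to make N2-C1 and break O7-C4 in `Clc1cccc([C@H:4]([CH:3]=[CH2:1])[O:7][C:5]#[N:2])c1>>Clc1cccc(/[CH:4]=[CH:3]/[CH2:1][N:2]=[C:5]=[O:7])c1`?

As drawn, from left to right, this step is a [3,3]-sigmatropic rearrangement of an allylic cyanate or thiocyanate to an isocyanate or isothiocyanate.

N2-C1 is the bond to make: it joins the nitrogen of the cyanate group to the terminal alkene carbon. O7-C4 is the bond to break: it ties the cyanate oxygen to the allylic carbon. One bond forms and one breaks, and the other four changes are changes of bond order along the chain of atoms between them.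

In the reactant, `[CH2:1]=[CH:3][C@H:4]([O:7][C:5]#[N:2])c1cccc(Cl)c1`, C4 is a stereocentre as drawn. It bears one hydrogen, O7, the vinyl group through C3, and a phenyl ring with a chlorine atom meta to C4. C3 bears one hydrogen and is double-bonded to C1, a methylene end with two hydrogens. O7 links C4 to C5, and C5 is triple-bonded to N2, which carries nothing further. None of C5, O7 and N2 bears a hydrogen.

At the alkene end of the chain, C3-C1 drops to a single bond and C4-C3 rises to a double bond. At the cyanate end, N2-C5 drops to a double bond and C5-O7 rises to a double bond. The six atoms N2, C5, O7, C4, C3 and C1 form a ring at the saddle point. The bonds of the aryl ring stay as drawn, and the chlorine stays in its place.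

The product, `[O:7]=[C:5]=[N:2][CH2:1]/[CH:3]=[CH:4]/c1cccc(Cl)c1`, has an isocyanate group on the methylene carbon C1, and a new trans alkene whose carbon C4 bears the aryl ring and one hydrogen. The stereocentre is gone.

Counted from the reactant at its lowest located minimum; in this class one molecule passes through the saddle point; all at B3LYP-D3(BJ)/def2-SVP in the gas phase, the geometries and harmonic frequencies too.

Added here is the change in zero-point energy, the energy that a molecule's vibrations keep even at absolute zero.

The barrier goes from 9.7 kcal/mol in electronic energy to 8.8 kcal/mol with zero-point energy: by -0.9 kcal/mol.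

Four in five of 168 counted reactions of the class show a correction from -1.4 kcal/mol to -0.6 kcal/mol, median -0.9 kcal/mol.

What to try on a further reaction of the class: take off 0.9 kcal/mol, allow a margin of 0.5 kcal/mol; at least four cases in five stayed inside that.

Here: 9.7 kcal/mol less 0.9 kcal/mol leaves 8.8 kcal/mol, against 8.8 kcal/mol computed: 0.0 kcal/mol apart, inside the margin.

How often such an estimate holds was counted on some computed cases of the class; for further cases it may hold less often.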